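How high is the barrier of this step, and how did a forecast made from the structures alone compare with the calculation?

Let us begin with what the forecaster could see and what it could not. The forecaster could see the structures and the bonds that change, and it could see no number from the calculation. Here is the step as drawn: `CC/[C:9](=[N:1]\c1ccncc1)[N:8](C)[C:3](C)=O>>CC/[C:9]([N:1](c1ccncc1)[C:3](C)=O)=[N:8]\C`. As drawn, from left to right, this step is a 1,3-shift of an acyl group between the two nitrogens of an amidine.

Read the structures slowly. On the left, the acetyl carbon C3 is bonded to N8, which also carries a methyl group. N1 carries the pyridyl ring and is double-bonded to C9, the carbon with the ethyl group. On the right, C3 is bonded to N1, and the double bond lies between C9 and N8. C3-N1 forms and C3-N8 breaks. N8-C9 rises to a double bond, and C9-N1 drops to a single bond.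

Now the forecaster's reasoning. The forecaster pictured a cyclic transition state with C3 bridged between N1 and N8. It reasoned that such a ring would have poor orbital alignment, so the barrier should lie above a simple conformational change and below a bond homolysis. The forecaster also reasoned that the pyridyl ring would make N1 a weaker nucleophile than a methyl-bearing nitrogen, and that N8 would be reluctant to let go. Both effects should push the barrier up. The forecaster argued that the two nitrogens play mirror roles, so the transition state should be roughly symmetric and central. It expected both bonds to be partial at that point, with the C3-N1 distance a little longer than the C3-N8 distance.

Let us turn to the calculation, beginning with the energies. For these, what follows is free energy (low modes after Grimme, 1 M) at B3LYP-D3(BJ)/def2-TZVP on geometries from B3LYP-D3(BJ)/def2-SVP in the gas phase, with each barrier counted from the minimum at the reactant end of the path, wherever nothing else is named. The climb comes out as a barrier of 28.0 kcal/mol at B3LYP-D3(BJ)/def2-TZVP//B3LYP-D3(BJ)/def2-SVP in the gas phase, in free energy (low modes after Grimme, 1 M), above the minimum at the reactant end of the path. The blind forecast of 30.0 kcal/mol for the barrier in free energy (low modes after Grimme, 1 M) above the minimum at the reactant end of the path at B3LYP-D3(BJ)/def2-TZVP//B3LYP-D3(BJ)/def2-SVP in the gas phase proved 2.0 kcal/mol too high, which counts as a hit. Next comes a 5.7 kcal/mol reaction energy at B3LYP-D3(BJ)/def2-TZVP//B3LYP-D3(BJ)/def2-SVP in the gas phase, in free energy (low modes after Grimme, 1 M), between the minima at the two ends of the path.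

Now the geometry. The breaking bond starts with C3-N8 at 1.41 Å at the reactant end of the path, and the forming bond ends with C3-N1 at 1.40 Å at the product end of the path. The optimised saddle point has C3-N1 at 1.71 Å at the transition state. The forecast of 1.95 Å for C3-N1 proved 0.24 Å too long. Turning to the bond that leaves, the same structure has C3-N8 at 1.76 Å. The forecast of 1.85 Å for C3-N8 proved 0.09 Å too long, which counts as a hit. Side by side, C3-N1 at the transition state, 1.71 Å, is shorter than C3-N8, 1.76 Å.

Finally, let us ask how the electrons are shared out at that point. Here, by bond order is meant the Wiberg bond order in the IAO basis, by charge the IAO charge, at B3LYP-D3(BJ)/def2-SVP. The calculation sets a charge of -0.30 e on N1 at the reactant end of the path beside a charge of -0.22 e on N1 at the transition state. For the other nitrogen, it sets a charge of -0.18 e on N8 at the reactant end of the path beside a charge of -0.23 e on N8 at the transition state. The two bonds at the acetyl carbon show a bond order of 0.60 for C3-N1 and a bond order of 0.53 for C3-N8. Within the amidine, the computed structure has a bond order of 1.50 for N8-C9 and a bond order of 1.31 for C9-N1. The two forming and breaking bonds have made 52% of their change in bond order on average. The blind forecast that the transition state would be central holds: the saddle point is central.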